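Take the drawn structures: `C1CC1c1c(cn(n1)-c1c2c([nH:7][c:2](cc2)=[O:5])ccc1)C(N/C(=N/[H])N)=O.C[OH:1]>>C(/N)(=N/[H])NC(=O)c1cn(nc1C1CC1)-c1cccc2c1cc[c:2]([n:7]2)[OH:5].C[OH:1]`. On the left the substrate has H7 on N7 and O5 doubly bonded to C2, and the methanol has H1 on O1. On the right the former H7 is bonded to O1, the former H1 is bonded to O5, and N7 bears no hydrogen. O5-H1 and H7-O1 form; N7-H7 and H1-O1 break. C2-O5 is drawn double on the left and single on the right.

The change drawn is a proton shift from a nitrogen to the oxygen of the carbonyl group beside it, with methanol carrying the proton.

How high should the barrier be? The forecaster was given the structures, the changing bonds, the method and what was asked, and no number. It reasoned that methanol would bridge N7 and O5 and carry the protons in one event. The forecaster argued that in the gas phase nothing would stabilise the charge separation that develops. It expected the reactants to be well bound to each other, and it expected that binding to be lost at the saddle point. From these points the forecaster reasoned toward one figure for the barrier.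

How far should the breaking bonds stretch? Both protons should sit near the midpoint between the atoms that give and take them. The forecaster reasoned that O5 was a good base and methanol a weak acid, so H1 should have left O1 substantially. It thought the hydrogen on N7 acidic, and N7-H7 should be stretched to a similar degree.

What does the calculation give for the energies? Both geometries and energies come from a neural network potential named OrbMol v2. The potential mimics ωB97M-V with def2-TZVPD. The electronic energies were corrected by a small network trained on like steps at the potential's target DFT level. Barriers are counted from the partners' complex, as gas-phase electronic energy. Comparing the two sides of the step, the computation shows an energy of reaction of 3.1 kcal/mol from one end of the path to the other, the products lying together as one complex. The saddle point presents a barrier that comes to 15.9 kcal/mol. The blind guess of 19.0 kcal/mol for the barrier lies 3.1 kcal/mol over the calculated value. A single arrangement and conformer of the partners was followed, and a lower one is not ruled out.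

How far have the bonds changed at the transition state? GFN2-xTB yielded the Wiberg bond orders. For the bonds that form, the saddle point shows O5-H1 with a bond order of 0.42 at the saddle point and H7-O1 with a bond order of 0.44. For the bonds that break, it shows N7-H7 with a bond order of 0.44 and H1-O1 with a bond order of 0.42. The carbonyl bond stands as C2-O5 with a bond order of 1.35.

What of the lengths of the bonds that form? O5-H1 at the saddle point, 1.21 Å, and H7-O1, 1.23 Å, are about the same. Beside these values stand O5-H1 at 0.99 Å at the end of the path and H7-O1 at 0.98 Å in the path's last minimum.

The bonds that break remain. For the bond on the ring nitrogen, the calculation yields N7-H7 at 1.02 Å at the reactant end of the path and N7-H7 at 1.27 Å at the saddle point. The forecast of 1.27 Å for N7-H7 is exactly the calculated value.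

The bond inside methanol comes next. The optimised structures have H1-O1 at 0.98 Å at the reactant end and H1-O1 at 1.22 Å in the transition structure. The forecast of 1.26 Å for H1-O1 is 0.04 Å longer than the calculated value. Zero-point energy is not part of the electronic energies, and a hydrogen moves in this step.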